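Which bonds form, which break, and who says so? Nothing need be taken on trust: the drawings settle it. `C/[C:4](N)=[C:9](/N)[NH:6][N:7]=O>>C[C:4]1(N)[C:9](N)([N:7]=O)[NH:6]1` is the first reaction, and `CC(C)([C:3](C)=[O:10])[CH:11](N)[OH:2]>>CC(C)([CH:3](C)[OH:10])[C:11](N)=[O:2]` is the second.

Start with the first reaction, and read it atom by atom. N6-C4 forms and C9-N7 forms. N6-N7 breaks. C9-C4 drops to a single bond. Anyone can check that list against the drawing, so check it. On the left, C4 and C9 are the two carbons of a double bond. C4 bears a methyl group and an amino group. C9 bears a second amino group and N6. N6 carries a hydrogen and is joined to N7, and N7 is the nitrogen of a nitroso group. On the right, C4, C9 and N6 make up a three-membered ring. Each ring carbon still has its amino group, and C4 still has its methyl group. N6 stands in the ring with its hydrogen. Does N7 remain a nitroso nitrogen? It does: on both sides it is double-bonded to oxygen, and its neighbour is N6 on the left and C9 on the right. What is there at the end that was absent at the start is a ring with nitrogen in it and a carbon bearing both an amino group and a nitroso group. The carbon-carbon double bond is gone. Every hydrogen in the drawing stays on the atom it began on. Every bond that changes runs among four atoms: C4, C9, N6 and N7.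

The second reaction gets the same scrutiny. C3-H11 forms and O10-H2 forms. C11-H11 breaks and O2-H2 breaks. C11-O2 rises to a double bond. C3-O10 drops to a single bond. Now look at the atoms behind that list. At the start, a carbon with two methyl groups stands between C3 and C11 and is bonded to both. C3 is a ketone carbon: it bears a methyl group and is doubly bonded to O10. C11 bears an amino group, H11 and O2, and O2 carries H2 in a hydroxyl group. At the end, C3 bears the former H11 and O10, and O10 carries the former H2: the ketone has become a secondary alcohol. C11 bears the amino group and is doubly bonded to O2, which makes an amide. H11 has gone from carbon to carbon, and H2 from oxygen to oxygen. Does the amino group take part? It stands on C11 on both sides. The carbon with the two methyl groups is untouched, and its links to C3 and C11 appear on both sides of the drawing. Six atoms carry every change: C3, O10, H2, O2, C11 and H11.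

Now hold the two drawings against each other. Both molecules carry amino groups: the first reaction has two, the second has one. They differ in their methyl groups too, with one in the first reaction and three in the second. The first reaction starts with a nitrogen-nitrogen bond and a carbon-carbon double bond, and the second has neither. The first reaction ends with a ring; the second begins and ends with open chains. In the second reaction a carbon-oxygen double bond stands at both ends, at a different carbon. A sceptic wants to know on what grounds these two drawings stand side by side: in the second reaction a hydrogen is among the atoms whose bonds form or break, in the first reaction none is; both start from one molecule and end as one; the two are paired because their electronic barriers lie within 5.0 kcal/mol, their heavy atoms within three, they share no molecule and are not of one class.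

Every atom on the left of each arrow stands again on the right. Each barrier is counted from the minimum at the reactant end of the path; all stand at ωB97M-V/def2-TZVP on geometries from B3LYP-D3(BJ)/def2-SVP in the gas phase. A frequency calculation at B3LYP-D3(BJ)/def2-SVP gives the zero-point and thermal terms; the temperature is 298.15 K. The barrier of the first reaction, kind by kind, in kcal/mol: 47.2 (electronic energy), 45.1 (with zero-point energy), 44.7 (enthalpy), 45.9 (free energy, harmonic, 1 atm), 45.7 (free energy, low modes after Grimme, 1 M). From electronic energy to free energy, the second reaction's barrier in kcal/mol reads 50.5 (electronic energy), 46.8 (zero-point energy added), 46.2 (enthalpy), 47.9 (free energy, harmonic, 1 atm), 47.5 (free energy, low modes after Grimme, 1 M). From 1 atm to 1 M neither free-energy barrier moves: in each reaction one species becomes one saddle point. Apart from the standard state, the last step moves the first reaction's barrier by -0.2 and the second's by -0.4 kcal/mol: the low modes' treatment after Grimme. In electronic energy the second reaction's barrier is the higher by 3.3 kcal/mol, in free energy (low modes after Grimme, 1 M) by 1.8 kcal/mol: the gap has shrunk by 1.5 kcal/mol. Zero-point energy gives +1.6, the step to enthalpy +0.2, the step to free energy -0.5 and the last step +0.2 kcal/mol to the first reaction's barrier less the second's; a plus raises the first reaction's barrier against the second's. No other step moves the gap as far as zero-point energy does; among pairs of this kind (a hydrogen at the changing bonds in one reaction alone; both from one molecule to one) chosen as this one is, computed alike, in which one step leads at all, it is that step in 74 of every 100. With zero-point energy the second reaction's barrier changes by -3.7 and the first reaction's by -2.1 kcal/mol: the lower step is the second reaction's.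

In the second drawing, C11-H11 breaks at the carbon bearing the amino group and O2. The drawings show eight bonds to hydrogen at the start of the first reaction and thirteen at the start of the second. The first reaction has eight modes above 2,500 cm-1 in the reactant and eight at the saddle point; the second has thirteen and eleven; in both the first count equals the number of bonds to hydrogen atoms; in the second reaction two bonds to hydrogen break, C11-H11 and O2-H2, and two such modes are missing at the saddle point; in the first reaction none breaks and none is missing. The modes above 2,500 cm-1 move the first reaction's barrier by -0.7 and the second's by -9.3 kcal/mol: the second reaction's part is the lower; all other modes together move the first's by -1.4 and the second's by +5.6 kcal/mol. In this pair, as in 79 of 100 of its kind, the lower zero-point step is that of the reaction with a hydrogen among the atoms whose bonds form or break; here every pair of the kind is counted, whichever step leads, and only the two zero-point steps are compared. The modes above 2,500 cm-1 are the stretches of the bonds to hydrogen; in the second reaction the two bonds to hydrogen that break have no such stretch at the saddle point, and these stretches' zero-point energy comes off the barrier; of the gap of 8.6 kcal/mol that the modes above 2,500 cm-1 put between the two zero-point steps, all other modes together close 7.0 kcal/mol again.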